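`C/[C:8](O)=[C:9](/N)C[NH:5][CH:1]=O`

Look at the bonds that have to be made and broken. C8-C1 forms and N5-C9 forms, while N5-C1 breaks. Here is the whole step with its labels: `C/[C:8](O)=[C:9](/N)C[NH:5][CH:1]=O>>C[C@@:8](O)([CH:1]=O)[C@:9]1(N)C[NH:5]1`.

Read the reactant `C/[C:8](O)=[C:9](/N)C[NH:5][CH:1]=O` with me. C8 carries a methyl group and a hydroxyl group and is doubly bonded to C9. C9 carries an amino group and a methylene group, and that methylene group leads on to N5. N5 in turn holds the formyl carbon C1. What has to happen to the formyl group? It leaves nitrogen and ends up on carbon. In the product `C[C@@:8](O)([CH:1]=O)[C@:9]1(N)C[NH:5]1` the formyl group is attached to C8, and N5 is joined to C9, so a ring of three atoms closes out of N5, C9 and the methylene carbon. C8-C9 drops to a single bond.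

Which atoms take part at the saddle point? C1, N5, C9 and C8, and there the reacting atoms form a ring of four atoms.

You will want to know what this costs, and a cost needs a convention. From this point on, what follows is electronic energy at B3LYP-D3(BJ)/def2-SVP in the gas phase wherever nothing else is named, with each barrier counted from the minimum at the reactant end of the path. The saddle point and the minima on both sides were optimised at that level, and every other level is a single point on those structures.

How high is the climb at each level? As computed, the barrier in electronic energy above the minimum at the reactant end of the path in the gas phase, always with the saddle point and the minima on both sides as optimised at B3LYP-D3(BJ)/def2-SVP, comes to 57.1 kcal/mol at B3LYP-D3(BJ)/def2-SVP, 59.2 kcal/mol at B3LYP/def2-SVP and 56.0 kcal/mol at ωB97M-V/def2-TZVP.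

And where do the two ends of the path lie relative to one another? The geometry's own level yields a reaction energy of 31.3 kcal/mol in electronic energy between the minima at the two ends of the path at B3LYP-D3(BJ)/def2-SVP in the gas phase. With the dispersion term left away you get a reaction energy of 32.6 kcal/mol in electronic energy between the minima at the two ends of the path at B3LYP/def2-SVP//B3LYP-D3(BJ)/def2-SVP in the gas phase. The third level returns a reaction energy of 24.5 kcal/mol in electronic energy between the minima at the two ends of the path at ωB97M-V/def2-TZVP//B3LYP-D3(BJ)/def2-SVP in the gas phase.

Now the question a reader of papers has to ask: how much does the barrier move when the level changes? Take the levels in the same order. In the calculation, going from B3LYP-D3(BJ)/def2-SVP to B3LYP/def2-SVP//B3LYP-D3(BJ)/def2-SVP, in electronic energy in the gas phase, raises the barrier, counted from the minimum at the reactant end of the path, by 2.0 kcal/mol. For the other change of level, going from B3LYP-D3(BJ)/def2-SVP to ωB97M-V/def2-TZVP//B3LYP-D3(BJ)/def2-SVP, in electronic energy in the gas phase, lowers the barrier, counted from the minimum at the reactant end of the path, by 1.1 kcal/mol.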